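How high is the barrier of this step, when one saddle point seems to be quoted with so many different numbers?

Start with the structures: `C/[N+:2]([O-:4])=[CH:9]/c1ccc(Cl)cc1.C[C:5]#[C:7]C(F)(F)F>>C[N:2]1[O:4][C:5](C)=[C:7](C(F)(F)F)[C@H:9]1c1ccc(Cl)cc1`. In the left-hand molecule N2 carries a methyl group and the positive charge, O4 carries the negative charge, and C9 carries a hydrogen and a chlorophenyl ring. On the triple bond, C5 carries a methyl group and C7 a trifluoromethyl group. In the product C9-C7 and O4-C5 are new bonds, and they close a ring of five atoms: N2, O4, C5, C7 and C9. C9-N2 drops to a single bond, and C5-C7 drops to a double bond.

As drawn, from left to right, this step is a 1,3-dipolar cycloaddition of a nitrone to an alkyne.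

The forecaster reasoned that the trifluoromethyl group on C7 would lower the empty orbital of the alkyne. The triple bond should then be a willing partner for the nitrone. The forecaster judged that the groups on both alkyne carbons would raise the barrier a little, and that the chlorophenyl ring at C9 would give up some conjugation. On the reaction energy, the forecaster reasoned that two pi bonds would be traded for two sigma bonds, and that one of them would be the weak second pi bond of the alkyne. The weak nitrogen-oxygen single bond of the ring should take some of that gain back.

Now the numbers. Unless the sentence names something else, read every energy as electronic energy at ωB97M-V/def2-TZVP on geometries from B3LYP-D3(BJ)/def2-SVP in the gas phase and every barrier as measured from the separated molecules.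

For this saddle point the calculation gives a 10.0 kcal/mol barrier above the separated molecules, in electronic energy at ωB97M-V/def2-TZVP//B3LYP-D3(BJ)/def2-SVP in the gas phase. The blind forecast of 16.0 kcal/mol for the barrier in electronic energy above the separated molecules at ωB97M-V/def2-TZVP//B3LYP-D3(BJ)/def2-SVP in the gas phase was 6.0 kcal/mol too high.

Zero-point energy comes in next, and with it the barrier is a 10.8 kcal/mol barrier above the separated molecules, in electronic energy with zero-point energy at ωB97M-V/def2-TZVP//B3LYP-D3(BJ)/def2-SVP in the gas phase. The enthalpy of activation is the enthalpy difference between the saddle point and the starting molecules: the electronic energy with the zero-point energy and the thermal energy of vibration, rotation and translation included. In enthalpy the saddle point shows a 10.4 kcal/mol barrier above the separated molecules, in enthalpy at ωB97M-V/def2-TZVP//B3LYP-D3(BJ)/def2-SVP in the gas phase. Free energy then brings a 23.9 kcal/mol barrier above the separated molecules, in free energy (harmonic, 1 atm) at ωB97M-V/def2-TZVP//B3LYP-D3(BJ)/def2-SVP in the gas phase. With the treatment of the low modes the calculation reaches a 24.7 kcal/mol barrier above the separated molecules, in free energy (low modes after Grimme, 1 atm) at ωB97M-V/def2-TZVP//B3LYP-D3(BJ)/def2-SVP in the gas phase. A change of standard state comes next, and the figures are a 22.0 kcal/mol barrier above the separated molecules, in free energy (harmonic, 1 M) at ωB97M-V/def2-TZVP//B3LYP-D3(BJ)/def2-SVP in the gas phase and a 22.8 kcal/mol barrier above the separated molecules, in free energy (low modes after Grimme, 1 M) at ωB97M-V/def2-TZVP//B3LYP-D3(BJ)/def2-SVP in the gas phase.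

So far every count began at the separated molecules. The two partners also form a complex at the reactant end of the path, and that minimum is a starting point of its own. From there the climb comes out as an 18.6 kcal/mol barrier above the complex of the two partners, in electronic energy at ωB97M-V/def2-TZVP//B3LYP-D3(BJ)/def2-SVP in the gas phase. The same zero gives a 20.3 kcal/mol barrier above the complex of the two partners, in free energy (harmonic, 1 M) at ωB97M-V/def2-TZVP//B3LYP-D3(BJ)/def2-SVP in the gas phase. Counted from the complex of the two partners the barrier in electronic energy at B3LYP-D3(BJ)/def2-SVP in the gas phase is 11.6 kcal/mol higher than counted from the separated molecules. Keep basis-set superposition in mind: with a double-zeta basis, partners that sit close use each other's basis functions, so the complex and the saddle point both come out a few kcal/mol too low relative to the separated molecules.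

Last, where the step leads.

The path ends with a -44.5 kcal/mol reaction energy between the minima at the two ends of the path, in electronic energy at ωB97M-V/def2-TZVP//B3LYP-D3(BJ)/def2-SVP in the gas phase. The geometry calculation shows a -38.6 kcal/mol reaction energy between the minima at the two ends of the path, in electronic energy at B3LYP-D3(BJ)/def2-SVP in the gas phase. The free molecules give a -53.1 kcal/mol reaction energy between the separate, relaxed molecules of the two sides, in electronic energy at ωB97M-V/def2-TZVP//B3LYP-D3(BJ)/def2-SVP in the gas phase. The blind forecast of -46.0 kcal/mol for the reaction energy in electronic energy between the separate, relaxed molecules of the two sides at ωB97M-V/def2-TZVP//B3LYP-D3(BJ)/def2-SVP in the gas phase was 7.1 kcal/mol too high.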